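The methyl member: `C/[CH:9]=[CH:8]/[CH:2]=[CH:4]/CO.C[CH:5]=[O:7]>>C[C@H:9]1[CH:8]=[CH:2][C@@H:4](CO)[O:7][C@H:5]1C`

The trifluoromethyl member: `C/[CH:9]=[CH:8]/[CH:2]=[CH:4]/CO.FC(F)(F)[CH:5]=[O:7]>>C[C@@H:9]1[CH:8]=[CH:2][C@H:4](CO)[O:7][C@@H:5]1C(F)(F)F`

The two reactions drawn here belong to one class: read from left to right, each is a hetero-Diels-Alder reaction of a diene with a heterodienophile.

One change between the two: C5 carries a methyl group in the methyl member and a trifluoromethyl group in the trifluoromethyl member. The rest of the drawing is identical. That group stands directly on a reacting atom, C5 being the aldehyde carbon, which gains a new bond to C9. The diene is the same molecule in both members: a six-carbon chain with double bonds at C9-C8 and C2-C4, a methyl group on C9 and a hydroxymethyl group on C4. The heterodienophile is an aldehyde with its carbonyl at C5-O7: acetaldehyde in the methyl member, trifluoroacetaldehyde in the trifluoromethyl member. Two bonds form in each reaction: C9-C5 and C4-O7. No bond breaks as drawn. C8-C2 rises to a double bond. C9-C8 drops to a single bond, C2-C4 drops to a single bond, and C5-O7 drops to a single bond. Each product is a six-membered ring of five carbons and the oxygen O7, with its one double bond at C8-C2. The ring carries a methyl group on C9, a hydroxymethyl group on C4, and the varied group on C5.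

The numbers compared are barriers at B3LYP-D3(BJ)/def2-SVP in the gas phase; each structure is optimised at B3LYP-D3(BJ)/def2-SVP, and the harmonic frequencies are computed on it at the same level; for either member a barrier is the height above the separated molecules; which barrier is the lower is said only for gaps over 1.0 kcal/mol; 298.15 K and 1 atm, ideal gas, are the conditions of the free energies; two freely moving molecules have become one body at the saddle point, which trades translation and rotation for vibration, and the free energy counts this trade where the electronic energy does not.

In electronic energy the barrier is 16.2 kcal/mol for the methyl member and 5.4 kcal/mol for the trifluoromethyl member; between the two lies a gap of 10.8 kcal/mol, the trifluoromethyl member being the lower.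

In free energy one finds a barrier of 32.6 kcal/mol for the methyl member and of 22.0 kcal/mol for the trifluoromethyl member; the gap is 10.6 kcal/mol, and the lower barrier is the trifluoromethyl member's.

With the change of the kind of energy the methyl member's barrier moves by +16.4 kcal/mol and the trifluoromethyl member's by +16.6 kcal/mol; with its sign, as the trifluoromethyl member's barrier less the methyl member's, the gap reads -10.8 kcal/mol and then -10.6 kcal/mol: a move of 0.2 kcal/mol.

Across 509 counted pairs of 516 reactions in this class, a barrier's move has a median size of 15.2 kcal/mol, a gap's move one of 0.4 kcal/mol, and eight of ten gaps move by no more than 0.7 kcal/mol; counted over the 357 pairs whose gap is called in electronic energy: the same order in free energy in 325, the other order in none, too close to call in 32; the count takes in this pair too.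

With a further pair of the class in view, the gap in free energy is estimated as the gap in electronic energy, plus or minus 0.7 kcal/mol in eight cases of ten; against a gap's 0.4 kcal/mol, a barrier's own median move is 15.2 kcal/mol: twice as much or more; what is counted is what the change of the kind of energy does to a pair's gap, not the error of the harmonic treatment.

This pair's own move of the gap, 0.2 kcal/mol, lies within the 0.7 kcal/mol that covers eight cases of ten; and the order stands: the lower barrier is the trifluoromethyl member's in electronic energy and in free energy.

How often such an estimate holds was counted on some computed cases of the class; for further cases it may hold less often.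

With the geometries unchanged, a better level, ωB97M-V/def2-TZVP, gives electronic barriers of 21.8 kcal/mol for the methyl member and 12.4 kcal/mol for the trifluoromethyl member.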